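`[H]\N=[C:8](/[N:9]=[C:3](C)\[CH:6]=N\[H])[N:5](C)C`

A: Start with the ring of reacting atoms at the saddle point. It has six members, and the named atoms are C3, N5, C6, H6, C8 and N9. The reactant is `[H]\N=[C:8](/[N:9]=[C:3](C)\[CH:6]=N\[H])[N:5](C)C`.

B: Which groups travel?

A: Two of them. H6 sits on C6 in the reactant and on C3 in the product, so C6-H6 breaks and C3-H6 forms. The dimethylamino nitrogen N5 goes the opposite way: N5-C8 breaks and N5-C6 forms.

B: And the atoms between them?

A: N9 links C3 and C8 on both sides of the arrow. C3-N9 drops to a single bond, and C8-N9 rises to a double bond. The product is `[H]/N=[C:6](/[CH:3](C)[N:9]=[C:8]=N)[N:5](C)C`, with C8 doubly bonded to two nitrogens and C3 now carrying four single bonds.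

B: Where do the geometries come from?

A: The saddle point and the minima on both sides of it were optimised at B3LYP-D3(BJ)/def2-SVP in the gas phase. The two other levels are single points on those structures.

B: Then state the convention for the energies.

A: Here it is: unless something else is named, an energy here is an electronic energy at B3LYP-D3(BJ)/def2-SVP in the gas phase, and a barrier is counted from the minimum at the reactant end of the path.

B: What is open, then? How high is the barrier for exchanging two groups in the same step? How far does that number depend on the level chosen? Does the reaction energy keep its sign from level to level?

A: Take the shifts to begin with. For the first single-point level, going from B3LYP-D3(BJ)/def2-SVP to M06-2X/def2-TZVP//B3LYP-D3(BJ)/def2-SVP, in electronic energy in the gas phase, moves the barrier, counted from the minimum at the reactant end of the path, by 1.0 kcal/mol, which counts as about the same.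

B: And the second?

A: There, going from B3LYP-D3(BJ)/def2-SVP to ωB97M-V/def2-TZVP//B3LYP-D3(BJ)/def2-SVP, in electronic energy in the gas phase, moves the barrier, counted from the minimum at the reactant end of the path, by 0.5 kcal/mol, which counts as about the same.

B: Now the barriers themselves, in that order of levels.

A: In the calculation, keeping the structures of the saddle point and of the minima on both sides as B3LYP-D3(BJ)/def2-SVP gave them, the barrier in electronic energy above the minimum at the reactant end of the path in the gas phase is 59.4 kcal/mol at B3LYP-D3(BJ)/def2-SVP, 58.5 kcal/mol at M06-2X/def2-TZVP and 59.0 kcal/mol at ωB97M-V/def2-TZVP.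

B: That leaves the two ends of the path. What separates reactant and product at the geometry's own level?

A: The optimised minima yield a reaction energy in electronic energy between the minima at the two ends of the path at B3LYP-D3(BJ)/def2-SVP in the gas phase that comes to 0.2 kcal/mol.

B: And the single points?

A: One of them returns a reaction energy in electronic energy between the minima at the two ends of the path at M06-2X/def2-TZVP//B3LYP-D3(BJ)/def2-SVP in the gas phase that comes to -1.3 kcal/mol.

B: The remaining level?

A: It has a reaction energy in electronic energy between the minima at the two ends of the path at ωB97M-V/def2-TZVP//B3LYP-D3(BJ)/def2-SVP in the gas phase that comes to 0.3 kcal/mol.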